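`C[C@@:4]12[C@H]([N+](=O)[O-])[C@@H](C(F)(F)F)[C@@H:9]([CH:2]=[N:3]1)[N:8]=[N:7]2`

Study notes, starting from the drawing. C4 carries a methyl group, and the ring carbon next to it carries a nitro group. C9 carries one hydrogen, and its ring neighbour away from C2 carries a trifluoromethyl group. Besides these, C4 is bonded to N3 and N7, and C9 is bonded to C2 and N8.

The step as drawn: `C[C@@:4]12[C@H]([N+](=O)[O-])[C@@H](C(F)(F)F)[C@@H:9]([CH:2]=[N:3]1)[N:8]=[N:7]2>>C[C:4]1=[N:3][CH:2]=[CH:9][C@H](C(F)(F)F)[C@H]1[N+](=O)[O-].[N:8]#[N:7]`

As drawn, from left to right, this step is a retro-Diels-Alder loss of dinitrogen from the bicyclic adduct of an azine and an alkene.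

The left side is one molecule, `C[C@@:4]12[N:3]=[CH:2][C@@H:9]([N:8]=[N:7]1)[C@H](C(F)(F)F)[C@H]2[N+](=O)[O-]`. Its bridgeheads are C4 and C9, joined by three bridges of two atoms each: N7 and N8, double-bonded to each other; N3 and C2, also double-bonded; and the two carbons bearing the nitro and trifluoromethyl groups.

The right side is two molecules. The first is `CC1=NC=C[C@H](C(F)(F)F)[C@H]1[N+](=O)[O-]`, with a single six-membered ring that has one nitrogen in it. The second is dinitrogen, `[N:8]#[N:7]`, built from N7 and N8.

C4-N7 breaks and N8-C9 breaks. No two atoms that were apart on the left are joined on the right. C4-N3 rises to a double bond, C9-C2 rises to a double bond, and C2-N3 drops to a single bond. N7-N8 is a triple bond in the dinitrogen. On the product side, C4 has three neighbours: the methyl carbon, N3 and the carbon with the nitro group. C9 also has three: C2, its hydrogen and the carbon with the trifluoromethyl group.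

The comparison is of electronic energies in the gas phase; a reaction energy is the difference between the separate, relaxed molecules of the two sides; only the level of the energy changes: the geometries are those of B3LYP-D3(BJ)/def2-SVP. This step's reaction energy is -39.8 kcal/mol at B3LYP/def2-SVP and -34.1 kcal/mol at B3LYP-D3(BJ)/def2-SVP; that is a shift of +5.7 kcal/mol. For this class (538 counted steps), the shift has a median of +5.4 kcal/mol, eight of ten from +4.8 kcal/mol to +5.9 kcal/mol; among those counted, this step lies inside that span. Given a further step of the class, the estimate of the reaction energy at B3LYP-D3(BJ)/def2-SVP is the value at B3LYP/def2-SVP plus 5.4 kcal/mol; the margin is 0.6 kcal/mol, as far as that span reaches from the median; what the margin covers is the shift's spread among the counted steps, not the error of either level. For this step the rule yields -39.8 kcal/mol plus 5.4 kcal/mol, that is -34.4 kcal/mol, where B3LYP-D3(BJ)/def2-SVP gives -34.1 kcal/mol; the difference, 0.3 kcal/mol, is inside the margin.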